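Notes to self on this pair: `C[C:1](C)=[O+:3][O-:2].Fc1cccc(C[OH:7])c1>>C[C:1](C)([O:3][OH:2])[O:7]Cc1cccc(F)c1` and `C[C:1](C)=[O+:3][O-:2].COCC[OH:7]>>COCC[O:7][C:1](C)(C)[O:3][OH:2]`. The pair shown is made of two reactions of a single class: from left to right as drawn, an addition of the O-H bond of a single water or alcohol molecule across a carbonyl oxide, computed in the gas phase each time.

The single change between the two structures: the 3-fluorophenyl member has a 3-fluorophenyl group where the methoxymethyl member has a methoxymethyl group. In each member the left-hand side is two separate molecules. One is the carbonyl oxide `C[C:1](C)=[O+:3][O-:2]`, common to both: C1 carries two methyl groups and a double bond to O3, O3 is formally positive and O2 is formally negative. The other is the alcohol, `Fc1cccc(C[OH:7])c1` in the 3-fluorophenyl member and `COCC[OH:7]` in the methoxymethyl member, with O7 bonded to H7 and to a methylene carbon. The right-hand side is one molecule, `C[C:1](C)([O:3][OH:2])[O:7]Cc1cccc(F)c1` in the 3-fluorophenyl member and `COCC[O:7][C:1](C)(C)[O:3][OH:2]` in the methoxymethyl member. For both members, C1-O7 forms and O2-H7 forms, O7-H7 breaks, and C1-O3 drops to a single bond; the formal charges on O3 and O2 are gone. The changed group sits further off from the bonds that change: on both sides it is attached to that methylene carbon, one atom away from O7.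

Reaction energies are ranked with their signs, the more negative being the lower, and not ranked at 1.0 kcal/mol or less apart; the level B3LYP-D3(BJ)/def2-SVP and electronic energy are common to the four reaction energies; one definition serves both members: right-hand side less left-hand side, taken between the separate, relaxed molecules of the two sides; the structures of reactants and products were optimised once, in the gas phase, and both media use them. Taken in the gas phase, the reaction energy is -44.0 kcal/mol in the 3-fluorophenyl member's case and -47.5 kcal/mol in the methoxymethyl member's; the methoxymethyl member's reaction energy is the lower of the two, by 3.5 kcal/mol. The 3-fluorophenyl member has a reaction energy of -39.8 kcal/mol in a conductor-like polarizable continuum model of toluene, the methoxymethyl member one of -44.0 kcal/mol, so that the methoxymethyl member lies 4.2 kcal/mol lower. The methoxymethyl member's reaction energy less the 3-fluorophenyl member's equals the energy of an exchange on paper, in which the methoxymethyl member's reaction runs forwards and the 3-fluorophenyl member's backwards. Between the gas phase and the conductor-like model of toluene the shifts in reaction energy are +4.2 kcal/mol for the 3-fluorophenyl member, +3.5 kcal/mol for the methoxymethyl member; that takes the difference from -3.5 kcal/mol to -4.2 kcal/mol: a change of 0.7 kcal/mol. Within the class (132 counted pairs from 95 reactions), one reaction energy shifts by 3.6 kcal/mol and a pair's difference by 0.3 kcal/mol (median sizes); in eight pairs out of ten the difference changes by 0.7 kcal/mol at most; for the 87 pairs that can be ranked in the gas phase, the ranking in the conductor-like model of toluene is the same in 81, reversed in none and too close to call in 6; this pair was itself counted. On a further pair from this class, the difference in the gas phase serves as the estimate in the conductor-like model of toluene, to within 0.7 kcal/mol eight times out of ten; of the 87 ranked pairs the ranking survives in 81; single reaction energies are shifted at least twice as much, 3.6 kcal/mol against 0.3 kcal/mol in the median; the accuracy of the continuum model is not what these counts test. For this pair the rule is off by 0.7 kcal/mol, a miss within the 0.7 kcal/mol that covers eight pairs in ten; in the gas phase as in the conductor-like model of toluene, the lower reaction energy belongs to the methoxymethyl member.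

How often such an estimate holds was counted on some computed cases of the class; for further cases it may hold less often.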